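Which groups sit on the reacting atoms? In `C/[N:6]=[N+:3](\C)[N-:7]C(=O)C(F)(F)F.COC(=O)O[CH:4]=[CH2:2]>>COC(=O)O[C@@H:4]1[N:6](C)[N:3](C)[N:7](C(=O)C(F)(F)F)[CH2:2]1`, a methyl group sits on N6, a second methyl group sits on N3, and a trifluoroacetyl group sits on N7, joined there through its carbonyl carbon. On the other partner, C4 bears one hydrogen and the oxygen of a methyl carbonate group, and C2 is a methylene end with two hydrogens.

The step drawn here, read from left to right, is a 1,3-dipolar cycloaddition of an azimine to an alkene.

What does each partner bring? The azimine is an open chain of three nitrogens, with N3 as its middle atom between N6 and N7. It carries formal charges as drawn: plus on N3, minus on N7. N6 and N3 share a double bond, and a single bond joins N3 to N7. The alkene, vinyl methyl carbonate, has one carbon-carbon double bond, C4-C2, and its two carbons differ: the carbonate oxygen stands on C4 alone.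

Which end of the chain meets which carbon? Two bonds form, each from nitrogen to carbon. N6, the end with the methyl group, meets the carbon with the oxygen: N6-C4 forms. N7, the end with the trifluoroacetyl group, meets the methylene end: N7-C2 forms.

What becomes of the two double bonds? N6-N3 drops to a single bond, and C4-C2 drops to a single bond.

What is new in the product? The product `COC(=O)O[C@H:4]1[CH2:2][N:7](C(=O)C(F)(F)F)[N:3](C)[N:6]1C` holds a five-membered ring of three nitrogens and two carbons, it has no formal charges, and C4 is now a stereocentre.

Gas phase, electronic energies, barriers from the separated molecules; the geometries come from B3LYP-D3(BJ)/def2-SVP. The transition state computed for this step is the endo one.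

-10.5 kcal/mol: by so much this step's barrier moves from B3LYP/def2-SVP, 16.4 kcal/mol, to B3LYP-D3(BJ)/def2-SVP, 5.9 kcal/mol.

For that change the class's median is -10.3 kcal/mol over 154 steps computed alike; eight of ten lie between -11.6 kcal/mol and -8.5 kcal/mol; this step lies inside that span.

The barrier at B3LYP/def2-SVP with the class's median added came within 1.8 kcal/mol of the barrier at B3LYP-D3(BJ)/def2-SVP in eight of ten or more of these steps: allow for as much on a next step of the class.

For this step the sum is 6.1 kcal/mol and the barrier at B3LYP-D3(BJ)/def2-SVP 5.9 kcal/mol: 0.2 kcal/mol apart, within the allowance. This step's barrier is better taken from ωB97M-V/def2-TZVP, which on the same geometries gives 16.9 kcal/mol.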